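`O=S(=O)(c1ccccc1)[CH:5]=[N+:7]=[N-:9].CO[C:1]#[CH:8]`

A phenylsulfonyl group and one hydrogen sit on C5, a methoxy group sits on C1, and one hydrogen sits on C8, in the reaction as drawn: `O=S(=O)(c1ccccc1)[CH:5]=[N+:7]=[N-:9].CO[C:1]#[CH:8]>>CO[C:1]1=[CH:8][C@H:5](S(=O)(=O)c2ccccc2)[N:7]=[N:9]1`.

As drawn, from left to right, this step is a 1,3-dipolar cycloaddition of a diazo compound to an alkyne.

What does the diazo compound bring? It holds a chain of three atoms, C5, N7 and N9. C5 is drawn with a double bond to N7, and N7 with a double bond to N9. N7 carries a formal positive charge and N9 a formal negative charge. N9 stands at the open end of the chain and bears no further group. The sulfur on C5 holds two oxygens and the phenyl ring.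

What does the alkyne bring? Its two reacting atoms are C1 and C8, joined by a triple bond. C1 is linked to the oxygen of the methoxy group, and C8 is the terminal carbon.

Which bonds are new? The ends of the chain are joined to the two alkyne carbons: C5-C8 forms, and N9-C1 forms. These are the two bonds that form, and the drawing shows no bond that breaks.

Which bonds of the starting molecules change as drawn? C5-N7 drops to a single bond. C8-C1 drops to a double bond. N9-N7 is drawn double on both sides of the arrow.

What is new in the product? It is `CO[C:1]1=[CH:8][C@H:5](S(=O)(=O)c2ccccc2)[N:7]=[N:9]1`, with a five-membered ring and no formal charge on any atom. C5 is now a saturated ring carbon that bears the sulfonyl group and its hydrogen, and it is drawn with a defined configuration. C1 bears the methoxy group, and C8 bears its hydrogen.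

B3LYP-D3(BJ)/def2-SVP for energies, geometries and harmonic frequencies alike, ideal gases at 298.15 K and 1 atm each; in this class two molecules meet at the saddle point, and barriers count from the separated molecules. The Gibbs free energy of activation is the electronic barrier plus the changes in zero-point energy and thermal enthalpy, plus the entropy term, which is minus the temperature times the change in entropy.

In electronic energy 11.8 kcal/mol, in free energy 25.3 kcal/mol: this reaction's correction comes to +13.5 kcal/mol. Two molecules become one unit at the saddle point, so free motion turns into vibration: the entropy term alone comes to +13.0 kcal/mol.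

In the 227 reactions counted for this class the median correction is +12.8 kcal/mol, four in five from +11.6 kcal/mol to +14.4 kcal/mol; here it lies inside that range. Among these reactions a correction of +12.8 kcal/mol brought the electronic barrier to the one in free energy, within a margin of 1.6 kcal/mol, in at least four cases in five. Here: 24.6 kcal/mol by the sum, 25.3 kcal/mol by the calculation: 0.7 kcal/mol apart, inside the margin. B3LYP-D3(BJ)/def2-SVP puts this step's electronic barrier too low: on the same geometries ωB97M-V/def2-TZVP gives 18.9 kcal/mol.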